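Question: in the step `Brc1ccc(-c2ccc[c:3]([N+:4]#[C-:7])c2)cc1>>Brc1ccc(-c2ccc[c:3]([C:7]#[N:4])c2)cc1`, which bonds change, and where does this step stand among the steps of its class?

On the reactant side, ring carbon C3 carries an isocyano group: N4 is bonded to the ring and joined by a triple bond to the terminal atom C7, with a formal positive charge on N4 and a formal negative charge on C7. On the product side, C3 carries a cyano group: C7 is bonded to the ring and joined by a triple bond to the terminal atom N4, and neither atom bears a formal charge. As drawn, from left to right, this step is a rearrangement of an isocyanide to a nitrile.

Each side is one neutral molecule with two benzene rings joined by a single carbon-carbon bond. One ring carries a bromine atom para to that link. The other ring holds C3, meta to the ring carbon of the link, and the two ring neighbours of C3 each carry a hydrogen.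

The bond C3-N4 breaks. The new bond C3-C7 forms, between the ring carbon and the carbon of the group. On the product side, C7 has two bonded partners, C3 and N4, and N4 has one, C7.

Both levels are run on one set of geometries, from B3LYP-D3(BJ)/def2-SVP; all energies are electronic energies in the gas phase; by reaction energy is meant the difference between the reactant and the product, each at its lowest located minimum. At B3LYP-D3(BJ)/def2-SVP this step's reaction energy is -19.2 kcal/mol; at B3LYP-D3(BJ)/def2-TZVP it is -20.8 kcal/mol, a shift of -1.6 kcal/mol. Over 192 counted steps of this class, the shift has its median at -1.6 kcal/mol; -1.7 kcal/mol to -1.3 kcal/mol holds eight of ten; this step, one of those counted, lies inside that span. Given a further step of the class, take 1.6 kcal/mol off the value at B3LYP-D3(BJ)/def2-SVP, and the result estimates its reaction energy at B3LYP-D3(BJ)/def2-TZVP, allowing 0.3 kcal/mol (how far the span above reaches from its median); what the margin covers is the shift's spread among the counted steps, not the error of either level. On this step -19.2 kcal/mol less 1.6 kcal/mol gives -20.8 kcal/mol, which is the value computed at B3LYP-D3(BJ)/def2-TZVP to the tenth.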